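`Br[C:8]#[N+:6][O-:9].[CH2:1]=[O:2]>>Br[C:8]1=[N:6][O:9][CH2:1][O:2]1`

`C[C:8]#[N+:6][O-:9].[CH2:1]=[O:2]>>C[C:8]1=[N:6][O:9][CH2:1][O:2]1`

One class holds both reactions shown: taken from left to right as drawn, either one is a 1,3-dipolar cycloaddition of a nitrile oxide to a carbonyl group.

The single change between the two structures is the group on C8: a bromine atom in the bromo member, a methyl group in the methyl member. On the left-hand side of each member stand two molecules: the nitrile oxide, with C8 triple-bonded to N6, N6 bonded to O9, a positive formal charge on N6 and a negative one on O9; and the carbonyl partner, with C1 double-bonded to O2. On the right-hand side stands one molecule, a five-membered ring of C8, N6, O9, C1 and O2 that carries no formal charges. Two new bonds form, C8-O2 and O9-C1. C8-N6 is a double bond on the right-hand side, and O2-C1 drops to a single bond. On each side the changed group stands directly on C8, an atom whose bonds change.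

Lower means more negative or less positive, and a lower member is named only where the two differ by more than 1.0 kcal/mol; the structures of reactants and products were optimised once, at B3LYP-D3(BJ)/def2-SVP, and their harmonic frequencies come from that level too; right-hand side less left-hand side, taken between the separate, relaxed molecules of the two sides: that is either member's reaction energy; the four reaction energies are computed at B3LYP-D3(BJ)/def2-SVP for the gas phase; a molecule's zero-point-corrected energy takes in, beside the electronic energy, the energy that its harmonic vibrations keep at absolute zero.

The bromo member's reaction energy in electronic energy amounts to -38.9 kcal/mol, the methyl member's to -36.7 kcal/mol; the difference comes to 2.2 kcal/mol, and the lower value belongs to the bromo member.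

In the zero-point-corrected energy, -34.0 kcal/mol is computed as the reaction energy of the bromo member, -31.5 kcal/mol as that of the methyl member; the two differ by 2.5 kcal/mol, with the bromo member the lower.

Subtracting the bromo member's reaction energy from the methyl member's gives the energy of a formal exchange: the methyl member's reaction forwards, the bromo member's backwards.

As the kind of energy changes, the bromo member's reaction energy shifts by +4.9 kcal/mol, the methyl member's by +5.2 kcal/mol; with its sign, the difference is +2.2 kcal/mol before and +2.5 kcal/mol after the change, 0.3 kcal/mol apart.

In this class, where 42 pairs of 42 reactions are counted, the median shift of a reaction energy is 4.4 kcal/mol in size, the median change of a difference 1.2 kcal/mol; eight in ten differences change by 1.5 kcal/mol or less; for the 40 pairs that can be ranked in electronic energy, the ranking in the zero-point-corrected energy is the same in 40, reversed in none and too close to call in none; this pair is part of that count.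

Given a further pair from this class, carry the difference in electronic energy over unchanged; eight times out of ten the difference in the zero-point-corrected energy lies within 1.5 kcal/mol of that; of the 40 ranked pairs the ranking survives in 40; for a single reaction energy the median shift is 4.4 kcal/mol, two times the difference's 1.2 kcal/mol or more; the counts compare one setting with the other and give no verdict on the harmonic treatment.

In this pair the difference changes by 0.3 kcal/mol, within the rule's 1.5 kcal/mol; and the bromo member keeps the lower reaction energy from electronic energy to the zero-point-corrected energy.

How often such an estimate holds was counted on some computed cases of the class; for further cases it may hold less often.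

With the geometries unchanged, a better level, ωB97M-V/def2-TZVP, gives electronic reaction energies of -47.5 kcal/mol for the bromo member and -44.1 kcal/mol for the methyl member.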